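All the forecaster had to go on was the drawing, the list of bonds that change, the level and the medium. It had no number of any kind from the calculation: no energy, no distance, no bond order. On the page a chemist sees this much. Partner A is `C[CH:5]=[C:4]=O`, which bears C4 and C5, and partner B is `[O:2]=[CH:3]c1cccs1`, which bears O2 and C3. C5 carries the methyl group, and C4 is the middle carbon, doubly bonded to C5 and to its own oxygen. C3 is the aldehyde carbon, doubly bonded to O2, and it carries the thiophene ring. The drawn product holds a four-membered ring. Two bonds form, C5-C3 and C4-O2. C5-C4 drops to a single bond, and C3-O2 drops to a single bond.

The forecaster pictured one concerted event, with O2 attacking C4 and C5-C3 trailing. The forecaster reasoned that the aldehyde oxygen is a weak nucleophile and that C4 is only a modest electrophile, and it expected the height of the climb to come from that. It thought the methyl group on C5 would push the barrier up slightly. It thought the thiophene ring on C3 would bring the barrier down somewhat by easing the positive character at C3. The forecaster guessed one figure for the climb above the complex of the two partners. It reasoned that the ring on C3 would allow C5-C3 to stay open for longer. It expected C4-O2 to be close to its final length at the saddle point, and it expected C5-C3 to be still long. It guessed a length for each of the two. The forecaster concluded that C4-O2 near its final length and C5-C3 still open should make the transition state central along the path.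

Now to the calculation, starting with the geometry of the saddle point, which is where a chemist looks before any energy. Take C5-C3. The optimised structure has a C5-C3 distance of 2.60 Å at the transition state, against a C5-C3 distance of 1.55 Å at the product end of the path. The blind forecast of 2.35 Å for C5-C3 at the transition state is 0.25 Å shorter than the calculated value. Then C4-O2, the bond to the aldehyde oxygen: the same structure has a C4-O2 distance of 1.59 Å, against a C4-O2 distance of 1.37 Å at the product end of the path. The blind forecast of 1.65 Å for C4-O2 at the transition state is 0.06 Å longer than the calculated value and counts as a hit.

Lengths give one reading of a saddle point, and there is a second. Bond orders are Wiberg bond orders in the IAO basis, at B3LYP-D3(BJ)/def2-SVP. On that count the forming bonds stand at a C5-C3 bond order of 0.22 at the transition state and a C4-O2 bond order of 0.63. The two bonds that are double in the drawn partners stand at a C5-C4 bond order of 1.38 and a C3-O2 bond order of 1.33. On that scale, C5-C3 has covered 23% of the way to its product bond order, and C4-O2 has covered 60% of the way to its product bond order. At the transition state, C4-O2 is further along than C5-C3. The two forming bonds have made 41% of their change in bond order on average at the transition state. The blind forecast that the transition state would be central holds: the saddle point is central.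

With the geometry settled, the energy of the step is the thing a chemist wants. The level is ωB97M-V/def2-TZVP//B3LYP-D3(BJ)/def2-SVP in the gas phase and the energies are given in electronic energy, unless something else is named; a barrier is counted from the complex of the two partners. Over the whole step, the path carries a -26.9 kcal/mol reaction energy in electronic energy between the minima at the two ends of the path at ωB97M-V/def2-TZVP//B3LYP-D3(BJ)/def2-SVP in the gas phase. Next, the orbitals of the two partners: the gap from the HOMO of partner A to the LUMO of partner B at B3LYP-D3(BJ)/def2-SVP, 4.2 eV, is smaller than the gap from the HOMO of partner B to the LUMO of partner A at B3LYP-D3(BJ)/def2-SVP, 6.1 eV. What does it cost to bend each partner into its saddle-point shape, and what comes back once they touch? The electronic distortion energy of partner B at B3LYP-D3(BJ)/def2-SVP in the gas phase, 6.4 kcal/mol, is smaller than that of partner A, 25.8 kcal/mol. What comes back is an electronic interaction energy of -17.1 kcal/mol between the two distorted partners at the transition state at B3LYP-D3(BJ)/def2-SVP in the gas phase. And a surrounding medium: how far does that move the climb? Going from the gas phase to a conductor-like polarizable continuum model of acetonitrile at B3LYP-D3(BJ)/def2-SVP, in electronic energy, lowers the barrier, counted from the separated molecules, by 2.0 kcal/mol. Going from the gas phase to a conductor-like polarizable continuum model of toluene at B3LYP-D3(BJ)/def2-SVP, in electronic energy, moves the barrier, counted from the separated molecules, by 0.9 kcal/mol, which counts as about the same.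

Last comes the number the whole forecast was aimed at. Keeping the structures of the saddle point and of the minima on both sides as B3LYP-D3(BJ)/def2-SVP gave them, the barrier in electronic energy above the complex of the two partners in the gas phase is 20.3 kcal/mol at B3LYP-D3(BJ)/def2-SVP, 21.2 kcal/mol at B3LYP-D3(BJ)/def2-TZVP, 25.6 kcal/mol at ωB97X-D/6-311+G(d,p), 25.3 kcal/mol at ωB97X-D/def2-TZVP and 25.7 kcal/mol at ωB97M-V/def2-TZVP. The blind forecast of 33.0 kcal/mol for the barrier in electronic energy above the complex of the two partners at ωB97M-V/def2-TZVP//B3LYP-D3(BJ)/def2-SVP in the gas phase lies 7.3 kcal/mol over the calculated value.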